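One bond has to be made and three have to be broken in `O=[c:8]1[o:3][n:5][c:7](-[c:9]2ccc(Cc3ccccc3)nc2)[o:2]1>>O=[C:8]=[O:3].c1ccc(Cc2cc[c:9]([N:5]=[C:7]=[O:2])cn2)cc1`. C9-N5 forms. C9-C7 breaks. N5-O3 breaks. C8-O2 breaks. The step drawn here, read from left to right, is a loss of carbon dioxide from a dioxazolone to an isocyanate (the Lossen type).

The reactant contains a five-membered ring of C8, O3, N5, C7 and O2. C8 is the carbonyl carbon of this ring: it bears an exocyclic oxygen atom by a double bond and is singly bonded to both O3 and O2. O3 is singly bonded to N5, and N5 is doubly bonded to C7. C7 closes the ring through its single bond to O2 and, outside the ring, carries C9 of a pyridine ring. One ring carbon separates C9 from the pyridine nitrogen. The ring carbon para to C9 stands next to that nitrogen and bears a benzyl group, a methylene link to a phenyl ring. None of these pyridine or benzyl bonds appears among the bonds that change, and the exocyclic oxygen keeps its double bond to C8. N5-O3 and C8-O2 are both bonds of the five-membered ring, so their loss divides it into two fragments. In the same step, C7-O2 rises to a double bond and O3-C8 rises to a double bond. The new C9-N5 bond places the pyridine ring on nitrogen. C8 now bears two doubly bonded oxygen atoms, O3 and the former carbonyl oxygen, as carbon dioxide, while C7 stands doubly bonded to both N5 and O2 in the isocyanate.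

Barriers from the reactant at its lowest located minimum, in electronic energy, in the gas phase, on geometries optimised at B3LYP-D3(BJ)/def2-SVP. From M06-2X/def2-TZVP to ωB97M-V/def2-TZVP this step's barrier goes from 49.8 kcal/mol to 45.0 kcal/mol: by -4.8 kcal/mol. For that change the class's median is -4.2 kcal/mol over 132 steps computed alike; eight of ten lie between -4.8 kcal/mol and -3.6 kcal/mol; this step lies at the lower edge of that span. Add the class's median to a barrier at M06-2X/def2-TZVP: in eight of ten or more of these steps the sum lay within 0.6 kcal/mol of the barrier at ωB97M-V/def2-TZVP; on a next step of the class allow for as much. Held against this step: the sum, 45.6 kcal/mol, lies 0.6 kcal/mol from the barrier at ωB97M-V/def2-TZVP, 45.0 kcal/mol: inside the allowance.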